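Which groups sit on the reacting atoms? In `CC(=O)[N-:9]/[N+:6](C)=[N:5]/C.CO/[CH:7]=[CH:2]/C>>CO[C@H:7]1[N:5](C)[N:6](C)[N:9](C(C)=O)[C@@H:2]1C` an acetyl group stands on N9, a methyl group on N6 and another on N5, while a methoxy group stands on C7 and a methyl group on C2.

As drawn, from left to right, this step is a 1,3-dipolar cycloaddition of an azimine to an alkene.

What is each molecule? `C/[N:5]=[N+:6](\C)[N-:9]C(C)=O` is an open chain of three nitrogens, with the formal negative charge on N9, the formal positive charge on the middle atom N6, and a double bond between N6 and N5. `C/[CH:2]=[CH:7]/OC` is an alkene with its double bond between C7 and C2; each of these carbons also bears one hydrogen, and the methoxy and methyl groups stand trans as drawn.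

Which bonds change? Two bonds form, one at each end of the nitrogen chain. N5-C7 forms between the methylated end nitrogen and the carbon bearing the methoxy group. N9-C2 forms between the acetylated end nitrogen and the carbon bearing the methyl group. N5-N6 drops to a single bond, and C7-C2 drops to a single bond.

What is new in the product? `CO[C@@H:7]1[C@@H:2](C)[N:9](C(C)=O)[N:6](C)[N:5]1C` contains a saturated five-membered ring of three nitrogens and two carbons. It carries no formal charges, and C7 and C2 are now stereocentres.

One level throughout, B3LYP-D3(BJ)/def2-SVP, geometries and harmonic frequencies included; 298.15 K, ideal gases at 1 atm each; in this class two molecules meet at the saddle point; each barrier is taken from the separated molecules. This step's numbers are for its exo transition state, which lies above the endo one. Endo and exo go by the alkene's methyl group here, and not by its ether group. The Gibbs free energy of activation is the electronic barrier plus the changes in zero-point energy and thermal enthalpy, plus the entropy term, which is minus the temperature times the change in entropy. This step's barrier: 9.1 kcal/mol in electronic energy, 24.6 kcal/mol in free energy; the correction is +15.5 kcal/mol. Taken alone the entropy term amounts to +14.7 kcal/mol; joining two freely moving molecules into one unit at the saddle point trades translation and rotation for vibration. +15.4 kcal/mol is the median correction over 198 of the class's steps, and +14.1 kcal/mol to +16.4 kcal/mol holds four in five of them; the step told here lies inside that range. The rule to carry over: electronic barrier plus 15.4 kcal/mol gives the barrier in free energy, within 1.3 kcal/mol for at least four in five counted steps. The rule's answer for this step is 24.5 kcal/mol, the calculated barrier 24.6 kcal/mol; they part by 0.1 kcal/mol: inside the margin. This step's electronic barrier is better taken from ωB97M-V/def2-TZVP, which on the same geometries gives 16.6 kcal/mol.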